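`CCC/[C:4](C)=[S+:6]/[O-:2].c1ccc([C:3]#[CH:5])nc1`

Let us begin with what sits around the reacting atoms. On the sulfine, C4 carries a propyl group and a methyl group and is double-bonded to S6, which bears O2; the drawing puts a positive charge on S6 and a negative charge on O2. On the alkyne, C3 carries the pyridine ring, through the ring carbon next to the nitrogen, and C5 is the terminal carbon with its hydrogen. We write the step out on the board: `CCC/[C:4](C)=[S+:6]/[O-:2].c1ccc([C:3]#[CH:5])nc1>>CCC[C@@:4]1(C)[S:6][O:2][C:3](c2ccccn2)=[CH:5]1`.

As drawn, from left to right, this step is a 1,3-dipolar cycloaddition of a sulfine (a thiocarbonyl oxide) to an alkyne.

Reading across, we see that the new bonds are C4-C5 and O2-C3. C4-S6 drops to a single bond. The product is a five-membered ring with sulfur and oxygen side by side and a double bond between C3 and C5.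

The forecaster expected the propyl and methyl groups on C4 to slow its approach to C5 somewhat. It reasoned that the pyridine ring would polarise the alkyne and help the interaction. The forecaster thought that an alkyne would be a weaker partner than an alkene because its in-plane pi bond would have to bend. For the overall energy, the forecaster reasoned that two pi bonds would be exchanged for two sigma bonds. It argued that losing the charge separation of the dipole would favour the product. The forecaster expected a downhill step.

Before any figure goes on the board, we fix the convention: what follows is electronic energy at ωB97M-V/def2-TZVP on geometries from B3LYP-D3(BJ)/def2-SVP in the gas phase wherever nothing else is named, with each barrier counted from the separated molecules. For the climb to the saddle point, the calculation has a barrier in electronic energy above the separated molecules at ωB97M-V/def2-TZVP//B3LYP-D3(BJ)/def2-SVP in the gas phase that comes to 23.8 kcal/mol. The blind forecast of 18.0 kcal/mol for the barrier in electronic energy above the separated molecules at ωB97M-V/def2-TZVP//B3LYP-D3(BJ)/def2-SVP in the gas phase was 5.8 kcal/mol too low.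

Now we go through the kinds of energy. Zero-point energy comes in next, and we write down a barrier in electronic energy with zero-point energy above the separated molecules at ωB97M-V/def2-TZVP//B3LYP-D3(BJ)/def2-SVP in the gas phase that comes to 24.5 kcal/mol. Enthalpy follows, with a barrier in enthalpy above the separated molecules at ωB97M-V/def2-TZVP//B3LYP-D3(BJ)/def2-SVP in the gas phase that comes to 24.1 kcal/mol.

The next quantity is the one that enters the rate of the step: the work of reaching the saddle point at constant temperature and pressure. The harmonic treatment yields a barrier in free energy (harmonic, 1 atm) above the separated molecules at ωB97M-V/def2-TZVP//B3LYP-D3(BJ)/def2-SVP in the gas phase that comes to 37.7 kcal/mol. Going from electronic energy to free energy (harmonic, 1 atm) at B3LYP-D3(BJ)/def2-SVP in the gas phase raises the barrier, counted from the separated molecules, by 13.9 kcal/mol. Treating the low modes after Grimme, we have a barrier in free energy (low modes after Grimme, 1 atm) above the separated molecules at ωB97M-V/def2-TZVP//B3LYP-D3(BJ)/def2-SVP in the gas phase that comes to 38.7 kcal/mol. Now the standard state changes, and the harmonic treatment yields a barrier in free energy (harmonic, 1 M) above the separated molecules at ωB97M-V/def2-TZVP//B3LYP-D3(BJ)/def2-SVP in the gas phase that comes to 35.8 kcal/mol. With the low modes after Grimme once again, we reach a barrier in free energy (low modes after Grimme, 1 M) above the separated molecules at ωB97M-V/def2-TZVP//B3LYP-D3(BJ)/def2-SVP in the gas phase that comes to 36.8 kcal/mol.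

Now to where the step leads. The step ends with a reaction energy of -52.2 kcal/mol in electronic energy between the separate, relaxed molecules of the two sides at ωB97M-V/def2-TZVP//B3LYP-D3(BJ)/def2-SVP in the gas phase. The blind forecast of -30.0 kcal/mol for the reaction energy in electronic energy between the separate, relaxed molecules of the two sides at ωB97M-V/def2-TZVP//B3LYP-D3(BJ)/def2-SVP in the gas phase was 22.2 kcal/mol too high. The path itself shows a reaction energy of -45.6 kcal/mol in electronic energy between the minima at the two ends of the path at ωB97M-V/def2-TZVP//B3LYP-D3(BJ)/def2-SVP in the gas phase. We also note a reaction energy of -53.7 kcal/mol in electronic energy between the minima at the two ends of the path at B3LYP-D3(BJ)/def2-SVP in the gas phase.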